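`CC(C)/[CH:1]=[S+:8]/[O-:4].CC(=O)OC[C:6]#[C:9]C`

C1 of `CC(C)/[CH:1]=[S+:8]/[O-:4]` carries an isopropyl group and one hydrogen, and a double bond joins it to S8. S8 bears O4, and as drawn the isopropyl group stands trans to O4 across that double bond. The drawing puts a positive formal charge on S8 and a negative formal charge on O4. C1, S8 and O4 make up a chain of three atoms with S8 at its centre. The partner, `CC(=O)OC[C:6]#[C:9]C`, is an acetate ester whose alcohol part holds a triple bond between C6 and C9. C6 carries a methylene group, and this methylene group is bonded to the single-bonded oxygen of the acetate. C9 carries a methyl group. Neither carbon of the triple bond bears a hydrogen. The whole reaction is `CC(C)/[CH:1]=[S+:8]/[O-:4].CC(=O)OC[C:6]#[C:9]C>>CC(=O)OC[C:6]1=[C:9](C)[C@H:1](C(C)C)[S:8][O:4]1`. The two ends of the chain add across the triple bond: the new bond C1-C9 forms and the new bond O4-C6 forms in the same step. In that step C1-S8 drops to a single bond and C9-C6 drops to a double bond. At the transition state the reacting atoms C1, S8, O4, C6 and C9 form a ring of five atoms. The product, `CC(=O)OC[C:6]1=[C:9](C)[C@H:1](C(C)C)[S:8][O:4]1`, contains a ring of five atoms that runs O4, S8, C1, C9, C6 and back to O4. S8 and O4 carry no formal charge in it, and the two atoms remain directly bonded to each other. The isopropyl group and the hydrogen remain on C1, which is now a stereocentre in the ring. The methyl group remains on C9. The methylene group remains on C6, and the acetate attached to it lies outside the ring. The ring double bond between C6 and C9 thereby carries the methyl group at one end and the ester side chain at the other. 39 reactions that we have computed ourselves make up a card of this reaction's class: each, as drawn, a 1,3-dipolar cycloaddition of a sulfine (a thiocarbonyl oxide) to an alkyne, each with a path that joins its two ends; all of them pair a thiocarbonyl S-oxide with an internal alkyne, and vary in the group trans to the oxygen on the thiocarbonyl S-oxide's hydrogen-bearing carbon and in the group on the triple bond across from the methyl group; the card was counted without this reaction, of which the same holds. Energies are electronic energies at ωB97M-V/def2-TZVP//B3LYP-D3(BJ)/def2-SVP in the gas phase; a barrier counts from the separated molecules. On the card the middle eight tenths of the barriers run from 17.9 kcal/mol to 24.1 kcal/mol, around a median of 21.2 kcal/mol: that median is the estimate for this reaction. Tried on its own members, each left out in turn, the median of the others misses the calculated barrier by 2.0 kcal/mol on the mean; 49% of these estimates lie within two kcal/mol. For this reaction the calculation gives a barrier of 20.9 kcal/mol. This barrier lies inside the span in which eight of ten of the card's barriers lie. The estimate came out 0.3 kcal/mol too high, a miss smaller than the card's mean error of 2.0 kcal/mol. At the saddle point, C1-C9: between 2.16 Å and 2.31 Å in eight of ten of the card's reactions, 2.28 Å in their median, which is the estimate, 2.23 Å in the calculation, 0.05 Å apart; O4-C6: between 2.09 Å and 2.28 Å in eight of ten of the card's reactions, 2.20 Å in their median, which is the estimate, 2.19 Å in the calculation, 0.01 Å apart. Of the two forming bonds, estimate and calculation have the same one as the longer: C1-C9. Judged by how far the bond changes have come, the transition state is early.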